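The diene `CC(C)(C)[C:8]1=[CH:2]C[CH:4]=[CH:9]1` is a five-membered ring with a tert-butyl group on C8 and a methylene group between its two termini, C2 and C4. C2 is bonded to C8, and C4 is bonded to C9, which carries one hydrogen. The aldehyde `FC(F)[CH:7]=[O:3]` has its carbonyl group between C7 and O3, and C7 bears a difluoromethyl group and one hydrogen.

The two ends of the carbonyl group can meet the two diene termini in two ways. The para paths join C7 to C4 and O3 to C2: `CC(C)(C)[C:8]1=[CH:2]C[CH:4]=[CH:9]1.FC(F)[CH:7]=[O:3]>>CC(C)(C)[C:8]1=[CH:9][C@@H:4]2C[C@H:2]1[O:3][C@@H:7]2C(F)F`. The meta paths join C7 to C2 and O3 to C4: `CC(C)(C)[C:8]1=[CH:2]C[CH:4]=[CH:9]1.FC(F)[CH:7]=[O:3]>>CC(C)(C)[C:8]1=[CH:9][C@H:4]2C[C@@H:2]1[C@H:7](C(F)F)[O:3]2`. Each pairing comes in an endo and an exo form, which gives four products: `CC(C)(C)[C:8]1=[CH:9][C@@H:4]2C[C@H:2]1[O:3][C@@H:7]2C(F)F` (endo para), `CC(C)(C)[C:8]1=[CH:9][C@@H:4]2C[C@H:2]1[O:3][C@H:7]2C(F)F` (exo para), `CC(C)(C)[C:8]1=[CH:9][C@H:4]2C[C@@H:2]1[C@H:7](C(F)F)[O:3]2` (exo meta) and `CC(C)(C)[C:8]1=[CH:9][C@H:4]2C[C@@H:2]1[C@@H:7](C(F)F)[O:3]2` (endo meta). On all four paths C7-O3 drops to a single bond, C8-C9 rises to a double bond, and C2-C8 and C4-C9 drop to single bonds.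

From the structures the forecaster reasoned that the empty orbital of the aldehyde would be concentrated on C7 and that C2 would be the richest diene terminus. That pairing would make the meta set the electronically matched one. The para set should be less favourable orbitally, although the small oxygen should pay little beside the tert-butyl group. The forecaster judged that the endo or exo choice would rest on the space around the difluoromethyl group. An exo group should face the small methylene bridge. An endo group should gain nothing from the remaining double bond. On the endo para path it should lie away from the tert-butyl group, while on the endo meta path it would collide with that group. The forecaster expected that the exo meta path would have the lowest barrier, with exo para, endo para and endo meta coming next in that order.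

Unless something else is named, barriers are counted from the separated molecules and given in electronic energy, in the gas phase, at ωB97M-V/def2-TZVP//B3LYP-D3(BJ)/def2-SVP. The blind forecast that the barriers would rise in the order the exo meta path, the exo para path, the endo para path and the endo meta path does not hold: in rising order of the barrier in electronic energy above the separated molecules at ωB97M-V/def2-TZVP//B3LYP-D3(BJ)/def2-SVP in the gas phase: the endo para path, 12.3 kcal/mol, and the exo meta path, 12.9 kcal/mol, and the endo meta path, 13.2 kcal/mol, about the same; the exo para path, 14.3 kcal/mol.

The next question is how each transition state is built. In all four, the reacting atoms form a ring of six atoms. For the progress of the bonds, bond orders are Wiberg bond orders in the IAO basis, at B3LYP-D3(BJ)/def2-SVP.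

Computed distances come to 1.93 Å for C4-C7 and 2.16 Å for C2-O3 at the transition state of the endo para path, and at the transition state of the endo para path, C2-O3 is less advanced than C4-C7. On average the two forming bonds stand at 42% of their change in bond order at the transition state of the endo para path, with a synchronicity of 0.74 at the transition state of the endo para path. The reaction as a whole comes to a reaction energy of -20.7 kcal/mol in electronic energy between the separate, relaxed molecules of the two sides at ωB97M-V/def2-TZVP//B3LYP-D3(BJ)/def2-SVP in the gas phase on the endo para path.

The exo para path has the same pair of new bonds, and its optimised structure shows 1.94 Å for C4-C7 and 2.16 Å for C2-O3 at the transition state of the exo para path. Here at the transition state of the exo para path, C4-C7 is further along than C2-O3. On average the two forming bonds stand at 42% of their change in bond order at the transition state of the exo para path, alongside a synchronicity of 0.74 at the transition state of the exo para path. Its overall balance is a reaction energy of -20.1 kcal/mol in electronic energy between the separate, relaxed molecules of the two sides at ωB97M-V/def2-TZVP//B3LYP-D3(BJ)/def2-SVP in the gas phase on the exo para path.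

The meta pair gives each end of the carbonyl group the other terminus. The saddle point of the exo meta path has 1.92 Å for C2-C7 and 2.19 Å for C4-O3 at the transition state of the exo meta path, and C2-C7 is further along than C4-O3 at the transition state of the exo meta path. On average the two forming bonds stand at 43% of their change in bond order at the transition state of the exo meta path, and the same structure has a synchronicity of 0.71 at the transition state of the exo meta path. From start to finish this path shows a reaction energy of -20.5 kcal/mol in electronic energy between the separate, relaxed molecules of the two sides at ωB97M-V/def2-TZVP//B3LYP-D3(BJ)/def2-SVP in the gas phase on the exo meta path.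

The endo meta path completes the set with 1.97 Å for C2-C7 and 2.12 Å for C4-O3 at the transition state of the endo meta path. In this structure too, at the transition state of the endo meta path, C2-C7 is further along than C4-O3. On average the two forming bonds stand at 42% of their change in bond order at the transition state of the endo meta path, next to a synchronicity of 0.76 at the transition state of the endo meta path. Its products stand at a reaction energy of -19.6 kcal/mol in electronic energy between the separate, relaxed molecules of the two sides at ωB97M-V/def2-TZVP//B3LYP-D3(BJ)/def2-SVP in the gas phase on the endo meta path.

As for position along the path, the transition state is central in all four paths.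

The barriers can now be set side by side, pair by pair. Within the para pair, the barrier in electronic energy above the separated molecules at ωB97M-V/def2-TZVP//B3LYP-D3(BJ)/def2-SVP in the gas phase of the exo para path lies 2.0 kcal/mol above that of the endo para path. Within the endo pair, the barrier in electronic energy above the separated molecules at ωB97M-V/def2-TZVP//B3LYP-D3(BJ)/def2-SVP in the gas phase of the endo meta path and that of the endo para path lie 0.9 kcal/mol apart, which counts as about the same. Across the two pairings, the barrier in electronic energy above the separated molecules at ωB97M-V/def2-TZVP//B3LYP-D3(BJ)/def2-SVP in the gas phase of the endo para path and that of the exo meta path lie 0.6 kcal/mol apart, which counts as about the same. The endo para path and the exo meta path lie too close to name a winner.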